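`C1CCC[C:8]([CH3:5])([N+:6](=[O:9])[O-:2])CC1>>C1CCC[C:8](=[CH2:5])CC1.[N:6](=[O:9])[OH:2]`

`CO[CH2:5][C:8]1([N+:6](=[O:9])[O-:2])CCCCCC1>>CO[CH:5]=[C:8]1CCCCCC1.[N:6](=[O:9])[OH:2]`

As drawn, from left to right, either reaction is a five-centre loss of nitrous acid from a nitroalkane.

The methyl member and the methoxymethyl member differ at one place: the group on C8. In the methyl member that group is a methyl, C5 with three hydrogens. In the methoxymethyl member, C5 carries two hydrogens and a methoxy group, whose oxygen is bonded directly to C5. Each reactant is built on a seven-membered carbon ring. C8 is the ring carbon that bears both this side chain and the nitro group, whose nitrogen is N6 and whose oxygens are O2 and O9. H5 is one of the hydrogens on C5. In both reactions the H5-O2 bond forms, while the H5-C5 and C8-N6 bonds break, and C5-C8 rises to a double bond. The changed group stands on C8, an atom that loses a bond, and its methoxy oxygen stands on C5, an atom that loses H5. Both reactions give nitrous acid, made up of N6, O2, O9 and H5. The other product keeps the ring and has a double bond out to C5: in the methyl member C5 ends with two hydrogens, in the methoxymethyl member with one hydrogen and the methoxy group.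

Each structure is optimised at B3LYP-D3(BJ)/def2-SVP, and the harmonic frequencies are computed on it at the same level; a barrier means, for both members, the height above the reactant at its lowest located minimum; every barrier below is computed at B3LYP-D3(BJ)/def2-SVP in the gas phase; gaps of 1.0 kcal/mol or less are left uncalled; a zero-point-corrected energy holds the electronic energy and the zero-point energy of the harmonic vibrations.

The methyl member's barrier stands at 41.3 kcal/mol and the methoxymethyl member's at 42.7 kcal/mol in electronic energy, a gap of 1.4 kcal/mol with the methyl member as the lower.

The barriers in the zero-point-corrected energy are 36.2 kcal/mol for the methyl member and 37.5 kcal/mol for the methoxymethyl member: the methyl member has the lower barrier, by 1.3 kcal/mol.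

With the change of the kind of energy the methyl member's barrier moves by -5.1 kcal/mol and the methoxymethyl member's by -5.2 kcal/mol; the gap, the methoxymethyl member's barrier less the methyl member's, goes from +1.4 kcal/mol to +1.3 kcal/mol: a move of 0.1 kcal/mol.

For the 88 pairs counted in this class, which 93 reactions make up, a single barrier moves by a median of 5.2 kcal/mol, the gap of a pair by a median of 0.2 kcal/mol, signs left aside; eight of ten gaps stay within 0.3 kcal/mol; taken over the 46 pairs whose gap is called in electronic energy: the same order in the zero-point-corrected energy in 45, the other order in none, too close to call in 1; the class's count takes in this pair too.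

For a further pair of this class, carry the gap over from electronic energy to the zero-point-corrected energy unchanged and allow 0.3 kcal/mol, which covers eight cases of ten; a single barrier is another matter: its median move, 5.2 kcal/mol, is at least twice the gap's, 0.2 kcal/mol; none of these numbers says how accurate the harmonic treatment is.

This pair's own move of the gap, 0.1 kcal/mol, lies within the 0.3 kcal/mol that covers eight cases of ten; and the order stands: the lower barrier is the methyl member's in electronic energy and in the zero-point-corrected energy.

How often such an estimate holds was counted on some computed cases of the class; for further cases it may hold less often.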